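`C/[C:7]([CH:3]=[CH2:6])=[CH:4]/[CH:10]=[CH:8]\[CH3:5]>>C[C:7](=[CH:3]/[CH3:6])/[CH:4]=[CH:10]\[CH:8]=[CH2:5]`

`F/[C:7]([CH:3]=[CH2:6])=[CH:4]/[CH:10]=[CH:8]\[CH3:5]>>F[C:7](=[CH:3]/[CH3:6])/[CH:4]=[CH:10]\[CH:8]=[CH2:5]`

The two reactions drawn here belong to one class: read from left to right, each is a [1,7]-sigmatropic hydrogen shift.

One change between the two: the methyl group on C7 of the methyl member is a fluoro group on C7 of the fluoro member; everything else is drawn alike. Each reactant is an open chain of seven carbons, in the sequence C6, C3, C7, C4, C10, C8, C5, with double bonds at C3-C6, C4-C7 and C8-C10. C6 is a methylene end; C5 is a terminal carbon with three hydrogens, H5 among them. In both members H5-C5 breaks and H5-C6 forms, taking H5 from one chain end to the other. C3-C6, C4-C7 and C8-C10 drop to single bonds; C3-C7, C4-C10 and C5-C8 rise to double bonds. Position of the group: C7 forms no bond to H5 and breaks none; it stands two bonds from C6 and four from C5. Products: open trienes again, with C5 as the methylene end, C6 as the terminal carbon holding H5, and the group on C7 at the C3-C7 double bond.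

Electronic energy and the gas phase apply to every barrier here; two barriers that lie 1.0 kcal/mol or less apart count as too close to call; a barrier means, for both members, the height above the reactant at its lowest located minimum; the geometries come from B3LYP-D3(BJ)/def2-SVP for both levels.

At M06-2X/def2-TZVP one finds a barrier of 28.9 kcal/mol for the methyl member and of 27.5 kcal/mol for the fluoro member; between the two lies a gap of 1.4 kcal/mol, the fluoro member being the lower.

At ωB97M-V/def2-TZVP the calculation gives 30.2 kcal/mol for the methyl member and 28.9 kcal/mol for the fluoro member; the gap is 1.3 kcal/mol, and the lower barrier is the fluoro member's.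

Set against M06-2X/def2-TZVP, ωB97M-V/def2-TZVP moves the methyl member's barrier by +1.3 kcal/mol and the fluoro member's by +1.4 kcal/mol; the gap between the two, counted as the fluoro member's barrier less the methyl member's, changes from -1.4 kcal/mol to -1.3 kcal/mol, by 0.1 kcal/mol.

Across 165 counted pairs of 68 reactions in this class, by size, the median move is 1.4 kcal/mol for a barrier and 0.2 kcal/mol for a gap, and eight gaps of ten move by 0.4 kcal/mol or less; taken over the 98 pairs whose gap is called at M06-2X/def2-TZVP: the same order at ωB97M-V/def2-TZVP in 88, the other order in none, too close to call in 10; the class's count takes in this pair too.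

For a further pair of this class, the gap at ωB97M-V/def2-TZVP is usually found within 0.4 kcal/mol of the gap at M06-2X/def2-TZVP; against a gap's 0.2 kcal/mol, a barrier's own median move is 1.4 kcal/mol: twice as much or more; none of these numbers says how accurate either level is.

With 0.1 kcal/mol, the move of this pair's gap lies within the allowance of 0.4 kcal/mol; and the order stands: the lower barrier is the fluoro member's at M06-2X/def2-TZVP and at ωB97M-V/def2-TZVP.

How often such an estimate holds was counted on some computed cases of the class; for further cases it may hold less often.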